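The reaction as drawn is `[CH:6]#[CH:3].COC(OC)[S:8][OH:9]>>COC(OC)[S@@:8]([CH:3]=[CH2:6])=[O:9]`. In ethyne, C3 and C6 are joined by the triple bond, and each of them carries one hydrogen and no other group. In the sulfenic acid, the sulfur S8 has two neighbours: O9, which bears the hydrogen H9, and the central carbon of a dimethoxymethyl group. That carbon, directly next to the reacting sulfur, carries two methoxy groups and one hydrogen. The hydrogen H9 passes from oxygen to carbon: O9-H9 breaks and C6-H9 forms. In the same step C3-S8 forms, joining the sulfur to the other carbon of ethyne, and C6-C3 drops to a double bond. In the new vinyl sulfoxide, C3 bears S8 and one hydrogen, C6 bears two hydrogens, and O9, now free of hydrogen, is the doubly bonded sulfoxide oxygen on S8. The numbers of 38 reactions of our own computing, each, as drawn, a syn addition of a sulfenic acid to an alkyne over five centres, giving the vinyl sulfoxide, stand together on a card (a summary in numbers, counted over reactions of one class) of this reaction's class; without exception they pair ethyne or a terminal alkyne with methanesulfenic acid or another sulfenic acid; in all they have 5 to 9 non-hydrogen atoms. Among the card's reactions the group on the triple bond and the group on the sulfur of a sulfenic acid change. Energies are electronic energies at ωB97M-V/def2-TZVP//B3LYP-D3(BJ)/def2-SVP in the gas phase; a barrier counts from the separated molecules. The card's barriers have a median of 13.2 kcal/mol; eight of ten lie between 8.6 kcal/mol and 15.7 kcal/mol. With each member left out in turn, the median of the others misses its barrier by 1.9 kcal/mol on the mean and comes within two kcal/mol for 61% of them. Made without this reaction, the estimate is 13.2 kcal/mol. The barrier that the calculation finds for this reaction is 13.0 kcal/mol. Of the card's barriers eight in ten fill a range, and this one lies inside it. The estimate stands 0.2 kcal/mol too high, which is smaller than the 1.9 kcal/mol that the card errs by on the mean. At the saddle point, in eight of ten of the card's reactions C6-H9 measures between 1.43 Å and 1.59 Å; the card's estimate is 1.45 Å, the calculated length 1.50 Å; in eight of ten of the card's reactions C3-S8 measures between 2.32 Å and 2.42 Å; the card's estimate is 2.38 Å, the calculated length 2.32 Å; in eight of ten of the card's reactions O9-H9 measures between 1.08 Å and 1.17 Å; the card's estimate is 1.16 Å, the calculated length 1.13 Å.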